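Take this step, and read it with me from left to right: `C=C/[C:5](CC(C)C)=[CH:6]\[CH:4]=[CH:8]/[CH3:3]>>C=C[C@H:5](CC(C)C)/[CH:6]=[CH:4]\[CH:8]=[CH2:3]`. What comes to mind when you see only these structures? The forecaster's first thought was that the carbon-hydrogen bond on C3 would have to be largely broken before the new one to C5 was well formed.

As drawn, from left to right, this step is a [1,5]-sigmatropic hydrogen shift.

What can you read off the drawing? C3 is the methyl carbon at one end of the chain, and H3 is one of its hydrogens. C5 stands at the other end, joined to a vinyl group, an isobutyl group and, by a double bond, to C6. H3-C3 breaks and H3-C5 forms. Along the chain, C3-C8 rises to a double bond, C8-C4 drops to a single bond, C4-C6 rises to a double bond and C6-C5 drops to a single bond. In the reactant three double bonds stand in one unbroken row: the vinyl group, C6-C5 and C8-C4. In the product C5 is a saturated carbon that holds the former H3, and the vinyl group no longer joins the double bonds C4-C6 and C3-C8.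

How high should the climb be? The forecaster expected a hard step with little help from polarity at the transition state. And what should the groups on C5 do to that climb? The forecaster reasoned that they would push the barrier up a little. It reasoned that delivering a hydrogen onto C5 would cost something because that carbon already carried two groups besides its double bond.

And the two ends of the reaction? The forecaster judged that the product would give up one conjugative link. It concluded that the step should be somewhat endergonic. The forecaster inferred that an endergonic shift would place the transition state past the midpoint. So a late transition state was what you would expect from this line of thought. The forecaster reasoned that the breaking H3-C3 should be longer there than the forming H3-C5. It guessed one value for each of these two lengths and one for the barrier.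

Now leave the drawing and turn to the calculation. The setting, unless another is named: free energy (harmonic, 1 M), B3LYP-D3(BJ)/def2-SVP, the gas phase, with a barrier measured from the reactant at its lowest located minimum.

How high is the climb? The computed path has a barrier of 40.2 kcal/mol in free energy (harmonic, 1 M) above the reactant at its lowest located minimum at B3LYP-D3(BJ)/def2-SVP in the gas phase. The blind forecast of 36.0 kcal/mol for the barrier in free energy (harmonic, 1 M) above the reactant at its lowest located minimum at B3LYP-D3(BJ)/def2-SVP in the gas phase was 4.2 kcal/mol too low. For the step as a whole, the calculation has a reaction energy of 9.5 kcal/mol in free energy (harmonic, 1 M) between the reactant and the product, each at its lowest located minimum at B3LYP-D3(BJ)/def2-SVP in the gas phase.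

What happens between the two ends? Along the path the bonds change in one stage. By bond order is meant the Wiberg bond order in the IAO basis, by charge the IAO charge.

Follow the hydrogen now. Start with the bond that breaks: you begin from an H3-C3 distance of 1.10 Å at the reactant end of the path and reach an H3-C3 distance of 1.43 Å at the transition state. The forecast of 1.47 Å for H3-C3 was 0.04 Å too long, which counts as a hit. On the forming side, you pass through an H3-C5 distance of 1.47 Å on the way to an H3-C5 distance of 1.10 Å at the product end of the path. The blind forecast of 1.38 Å for H3-C5 at the transition state was 0.09 Å too short, which counts as a hit. Set the two side by side at the saddle point. H3-C3 at the transition state, 1.43 Å, is shorter than H3-C5, 1.47 Å. Along the path H3-C3 and H3-C5 change together.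

What do the bond orders say at that same point? The optimised structure has an H3-C5 bond order of 0.42 at the transition state and an H3-C3 bond order of 0.47. Now look along the carbon chain, which carries the other changes of the step. There you find a C3-C8 bond order of 1.43 and a C4-C6 bond order of 1.54, the two bonds drawn double on the right of the arrow. Beside them stand a C8-C4 bond order of 1.38 and a C6-C5 bond order of 1.27, the two bonds drawn double on the left of the arrow.

How far along is the hydrogen transfer, then? H3-C5 stands at 47% of its change in bond order, and H3-C3 stands at 52% of its change in bond order. So the two change more nearly in step than in the forecaster's first thought, which had H3-C3 largely broken before H3-C5 was well formed. The two forming and breaking bonds have made 49% of their change in bond order on average. The blind forecast that the transition state would be late does not hold: this is a central transition state.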